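On the board we have two molecules: an aldehyde whose formyl carbon is bonded directly to the carbon of an imine with hydrogen on nitrogen, and propene, a terminal alkene carrying one methyl group.

`[H]/N=[CH:5]/[CH:6]=O.C[CH:9]=[CH2:1]>>[H]/N=[CH:5]/[CH2:1][C@@H:9](C)[CH:6]=O`

As drawn, the alkene is inserted between the two carbons of the first molecule: C9-C6 forms, C1-C5 forms and C6-C5 breaks. In the calculation, where the path begins, the two partners lie side by side in one complex.

Reactant end of the path, transition state, product end: in that order, the labelled atoms' IAO charges, at B3LYP-D3(BJ)/def2-SVP, in e: C6 0.25, 0.20, 0.27; C5 0.01, 0.00, 0.05; C1 -0.30, -0.14, -0.26; C9 -0.10, -0.15, -0.13.

C1 is the methylene end of propene, the carbon that ends up bonded to the imine carbon; of the three places it is at the transition state that C1 is most positive: by 0.16 e against the reactant end of the path, by 0.12 e against the product end. Summed without regard to sign, the charge on the labelled atoms is smaller at the transition state than at either end of the path.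

Again reactant end, transition state, product end of the path: the Wiberg orders (IAO basis, at B3LYP-D3(BJ)/def2-SVP) of the bonds that change: C9-C6 0.01, 0.63, 0.97; C1-C5 0.00, 0.32, 1.01; C6-C5 1.00, 0.61, 0.00; C9-C1 1.95, 1.19, 0.97.

C9 is the alkene carbon that carries the methyl group and C6 is the formyl carbon, while C5 is the imine carbon that C1 meets. For these bonds we read that among the bonds that form or break the one furthest along at the transition state is C9-C6, which forms, at 65% of its change in bond order; the one least far along is C1-C5, which forms, at 31%. The four reacting carbons close a ring of four atoms at the transition state, and C6 sits in that ring between its old neighbour C5 and its new neighbour C9. C9-C6 and C6-C5 make up 43% and 41% of the stretching of the three forming and breaking bonds in the transition state's imaginary mode (953i cm-1): the largest shares.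

We come back to C1, where two of the changing bonds end: the alkene bond to C9 and the new bond to C5. The Wiberg orders of an atom's own changing bonds, summed at the reactant end of the path, then at the transition state, then at the product end: C1 (C1-C5 and C9-C1): 1.95, 1.51, 1.98, with its lowest value at the transition state. Where a labelled carbon or hydrogen atom with two or more changing bonds is more positive at the transition state than at either end of the path, the sum of these bonds' orders is lowest at the transition state, by 0.10 or more against both ends, in 84 of every 100 such atoms in the steps computed for this set as this one was, neither lowest nor highest by that much in 15, and highest in 1; C1 belongs to the 84 with the lowest sum at the transition state.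

For the insertion of propene into the bond between the formyl carbon and the imine carbon, the computed climb comes out as a barrier of 60.0 kcal/mol in electronic energy above the separated molecules at ωB97M-V/def2-TZVP//B3LYP-D3(BJ)/def2-SVP in the gas phase.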